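`CC(=O)[CH:6]=[N+:5]=[N-:2].COC(=O)C[C:9]#[C:8]C`

How does the barrier of this ring closure respond when only the group on C9 of the alkyne is swapped, and what else changes along with it?

Let us take that one step at a time, starting at the position itself. C9 is one carbon of the alkyne, and four groups are tried on it: (methoxycarbonyl)methyl, cyclopentyl, dimethoxymethyl and tert-butyl. Every member starts from the same diazo compound, `CC(=O)C=[N+]=[N-]`, and from an alkyne whose other carbon, C8, carries a methyl group.

Here is the reaction as drawn for the (methoxycarbonyl)methyl member: `CC(=O)[CH:6]=[N+:5]=[N-:2].COC(=O)C[C:9]#[C:8]C>>COC(=O)C[C:9]1=[C:8](C)[C@H:6](C(C)=O)[N:5]=[N:2]1`. Read the labels with me. The diazo carbon is C6, it is bonded to N5, and N5 is bonded to the end nitrogen, N2. Two bonds form, C6-C8 and N2-C9, and the reacting atoms form a ring of five atoms at the transition state. C6-N5 drops to a single bond, and the triple bond C8-C9 becomes a double bond. The product, `COC(=O)C[C:9]1=[C:8](C)[C@H:6](C(C)=O)[N:5]=[N:2]1`, holds a five-membered ring made of C6, N5, N2, C9 and C8, and C6 keeps its acetyl group and one hydrogen.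

Now look at the other alkynes: `C[C:8]#[C:9]C1CCCC1` carries the cyclopentyl group, `C[C:8]#[C:9]C(OC)OC` the dimethoxymethyl group and `C[C:8]#[C:9]C(C)(C)C` the tert-butyl group. In each member the change sits directly on C9, a reacting atom, and the atom bound to C9 is a carbon every time. What differs is what that carbon carries. In the (methoxycarbonyl)methyl group it bears two hydrogens and an ester carbon, in the cyclopentyl group one hydrogen and two ring carbons, in the dimethoxymethyl group one hydrogen and two oxygens, and in the tert-butyl group three methyl groups. The drawings also give us two pairs. The (methoxycarbonyl)methyl and dimethoxymethyl groups hold oxygen: on the carbon bound to C9 in the dimethoxymethyl group, and on the next carbon out in the (methoxycarbonyl)methyl group. The cyclopentyl and tert-butyl groups are built of carbon and hydrogen alone.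

With the structures in hand, we can ask how high each barrier is. Unless something else is named, barriers are counted from the complex of the two partners and given in electronic energy, in the gas phase, at ωB97M-V/def2-TZVP//B3LYP-D3(BJ)/def2-SVP. The calculation arranges the four members, in rising order of the barrier in electronic energy above the complex of the two partners at ωB97M-V/def2-TZVP//B3LYP-D3(BJ)/def2-SVP in the gas phase: the (methoxycarbonyl)methyl member, 25.2 kcal/mol, and the tert-butyl member, 25.4 kcal/mol, and the cyclopentyl member, 25.7 kcal/mol, and the dimethoxymethyl member, 26.0 kcal/mol, about the same. Between those barriers lies a range of 0.8 kcal/mol between the lowest and the highest value of the barrier in electronic energy above the complex of the two partners at ωB97M-V/def2-TZVP//B3LYP-D3(BJ)/def2-SVP in the gas phase in the series.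

Now we can go through the other quantities, one at a time, beginning with the energy of the whole reaction. Does the reaction energy shift from one member to the next? In rising order of the reaction energy in electronic energy between the minima at the two ends of the path at ωB97M-V/def2-TZVP//B3LYP-D3(BJ)/def2-SVP in the gas phase: the (methoxycarbonyl)methyl member, -44.0 kcal/mol; the tert-butyl member, -42.0 kcal/mol, and the cyclopentyl member, -41.9 kcal/mol, about the same; the dimethoxymethyl member, -40.3 kcal/mol.

The remaining quantities belong to the transition state itself, and they need one convention. Charges are IAO charges and bond orders are Wiberg bond orders in the IAO basis, at B3LYP-D3(BJ)/def2-SVP. How far along the path does each member stand at that point? The transition state is early in all four members. The forming bonds give a measure of that for each member. On average the two forming bonds stand at 29% of their change in bond order at the transition state of the (methoxycarbonyl)methyl member, and on average the two forming bonds stand at 28% of their change in bond order at the transition state of the cyclopentyl member. For the two remaining groups, on average the two forming bonds stand at 30% of their change in bond order at the transition state of the dimethoxymethyl member, and on average the two forming bonds stand at 27% of their change in bond order at the transition state of the tert-butyl member.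

What are the two forming distances? The optimised structures have C6-C8 at 2.26 Å and N2-C9 at 2.19 Å at the transition state of the (methoxycarbonyl)methyl member, and C6-C8 at 2.28 Å and N2-C9 at 2.20 Å at the transition state of the cyclopentyl member. Beside these stand C6-C8 at 2.25 Å and N2-C9 at 2.17 Å at the transition state of the dimethoxymethyl member, and C6-C8 at 2.29 Å and N2-C9 at 2.23 Å at the transition state of the tert-butyl member.

How evenly do the two bonds change? The oxygen-bearing pair comes out with a synchronicity of 0.96 at the transition state of the (methoxycarbonyl)methyl member and a synchronicity of 0.97 at the transition state of the dimethoxymethyl member. The pair built of carbon and hydrogen alone comes out with a synchronicity of 0.98 at the transition state of the cyclopentyl member and a synchronicity of 0.97 at the transition state of the tert-butyl member. For that second pair there is a direct statement on each bond: C6-C8 and N2-C9 are about equally far along at the transition state of the cyclopentyl member, and C6-C8 and N2-C9 are about equally far along at the transition state of the tert-butyl member.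

One last quantity is the charge on the atom that carries the varied group. What does C9 look like in each member? The calculation assigns C9 with a charge of -0.08 e at the transition state of the (methoxycarbonyl)methyl member and C9 with a charge of -0.08 e at the transition state of the cyclopentyl member. Alongside them come C9 with a charge of -0.10 e at the transition state of the dimethoxymethyl member and C9 with a charge of -0.08 e at the transition state of the tert-butyl member.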